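Let us start at the reactant end of the path, with every bond on the board as drawn: `C[c:3]1nc[cH:2][n:9][n:8]1.CO[C:6]#[CH:7]>>CO[c:6]1[c:3](C)nc[cH:2][cH:7]1.[N:9]#[N:8]`. On the left we have the six-membered ring `C[c:3]1nc[cH:2][n:9][n:8]1`, with three nitrogens and three carbons in it and a methyl group on C3. Walking round that ring from C3 we pass N8, then N9, then C2, and return to C3 through the remaining carbon and nitrogen. Its partner is `[CH:7]#[C:6]OC`, a triple bond between C6, which carries the methoxy group, and C7, which carries a hydrogen. On the right we find the new six-membered ring `CO[c:6]1[cH:7][cH:2]cn[c:3]1C` and dinitrogen, `[N:9]#[N:8]`. C6 now stands where N8 stood, bonded to C3, and C7 stands where N9 stood, bonded to C2. So two bonds form, C3-C6 and C2-C7, and two break, C3-N8 and N9-C2. N8 and N9 stay bonded to each other and leave the ring as one molecule.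

As drawn, from left to right, this step is a Diels-Alder reaction of a triazine or pyridazine with an alkyne in which dinitrogen leaves in the same kinetic step. From the saddle point the path followed at this level leads down to the aromatic ring and dinitrogen and passes the bicyclic adduct's geometry without stopping at a minimum.

Two conventions go with everything from here on. Barriers are counted from the complex of the two partners; unless something else is named they are given in electronic energy, in the gas phase, at B3LYP-D3(BJ)/def2-SVP. The bond orders are of Wiberg's kind, in the IAO basis.

Where on the path does the transition state lie? The transition state is reached at 15% of the stretch of the path in which the bonds change. How far have the four bonds come at that point? Early or late is judged here by the bond orders: on average the four forming and breaking bonds have come 19% of their way at the transition state (early under 40%, late over 60%), which makes it early; the place on the way, in per cent of the stretch, is a second measure. And how high does it stand? The calculation gives a 27.3 kcal/mol barrier in electronic energy above the complex of the two partners at B3LYP-D3(BJ)/def2-SVP in the gas phase. Beside it we place a 28.7 kcal/mol barrier in electronic energy above the complex of the two partners at ωB97M-V/def2-TZVP//B3LYP-D3(BJ)/def2-SVP in the gas phase.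

How do the two new bonds compare at that saddle point, C2-C7 against C3-C6? At the transition state, C2-C7 and C3-C6 are about equally far along. And the two that break, N9-C2 against C3-N8? N9-C2 and C3-N8 are about equally far along at the transition state.

Now the sequence along the whole path. Which changes first at C3, C3-C6 or C3-N8? Along the path C3-C6 changes before C3-N8. And at the other carbon, how do C2-C7 and N9-C2 run? Along the path N9-C2 lags behind C2-C7. Do the two breaking bonds keep pace with each other? Along the path N9-C2 and C3-N8 change together. The path runs in two stages through a single transition state, with no minimum between them.

At C3 the bonds to watch are C3-C6 and C3-N8, and at C2 they are C2-C7 and N9-C2. We keep our eyes on those two carbons at the next point: 49% of the way along the stretch of the path in which the bonds change the electronic energy at B3LYP-D3(BJ)/def2-SVP in the gas phase lies 24.7 kcal/mol below the complex of the two partners; C3-C6 measures 1.56 Å (bond order 0.94), C2-C7 measures 1.53 Å (1.00), C3-N8 measures 1.55 Å (0.87), N9-C2 measures 1.55 Å (0.89). Then we stay with C3 and C2 once again: 100% of the way along that stretch the energy lies at -71.7 kcal/mol; C3-C6 measures 1.43 Å (bond order 1.22), C2-C7 measures 1.41 Å (1.36), C3-N8 measures 2.26 Å (0.10), N9-C2 measures 2.31 Å (0.09).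

From the point at 100% of that stretch the energy has 30.1 kcal/mol yet to fall to the minimum at the product end of the path. The path as a whole has a reaction energy in electronic energy between the minima at the two ends of the path at B3LYP-D3(BJ)/def2-SVP in the gas phase that comes to -101.8 kcal/mol.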